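Take the drawing in front of you, `CCC[N-:8]/[N+:7](C)=[N:2]/C.FC(F)(F)[C:1]#[CH:6]>>CCC[N:8]1[N:7](C)[N:2](C)[CH:6]=[C:1]1C(F)(F)F`, and read off which groups sit on the reacting atoms. As drawn, from left to right, this step is a 1,3-dipolar cycloaddition of an azimine to an alkyne.

What does the azimine carry? It is an open chain of three nitrogens, N8, N7 and N2, with N7 in the middle. N8 bears a propyl group and the formal negative charge. N7 bears a methyl group and the formal positive charge. N2 bears a methyl group of its own and is drawn with a double bond to N7. Each of the three nitrogens thus carries one carbon substituent.

And the alkyne? Its triple bond joins C1 and C6. C1 bears the trifluoromethyl group, and C6 bears a hydrogen. The two ends of the alkyne differ as drawn, and so do the two ends of the azimine, with propyl on N8 and methyl on N2.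

Which atoms meet? The methyl-bearing end of the azimine, N2, meets C6, the alkyne carbon with the hydrogen. The propyl-bearing end, N8, meets C1, the carbon with the trifluoromethyl group. Two bonds form: N2-C6 and N8-C1. N2-N7 drops to a single bond, and C6-C1 drops to a double bond. At the saddle point the reacting atoms form a ring of five atoms.

What is new in the product, `CCC[N:8]1[C:1](C(F)(F)F)=[CH:6][N:2](C)[N:7]1C`? It is a neutral ring of N8, N7, N2, C6 and C1, in which C1 keeps the trifluoromethyl group and C6 keeps its hydrogen.

Electronic energies in the gas phase, barriers from the separated molecules; both levels on geometries from B3LYP-D3(BJ)/def2-SVP. From B3LYP/def2-SVP to B3LYP-D3(BJ)/def2-SVP this step's barrier goes from 15.7 kcal/mol to 7.3 kcal/mol: by -8.4 kcal/mol. That move has a median of -8.8 kcal/mol in its class (255 steps computed alike) and runs from -10.2 kcal/mol to -7.4 kcal/mol in eight of ten: this step lies inside that span. What to allow for on a next step of this class computed alike: 1.4 kcal/mol around the barrier at B3LYP/def2-SVP with the class's median added, as in eight of ten or more of these steps. Tried on this step: 6.9 kcal/mol expected, 7.3 kcal/mol found at B3LYP-D3(BJ)/def2-SVP: off by 0.4 kcal/mol, inside the allowance.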